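How much of this transition state can be worked out from the structures alone?

Start with what the forecaster could see, and what it could not. It saw the structures, the bonds that change, the level and the medium, and it saw no number of the calculation. Keep the same limits as you read, and stay with the drawing for a while. The step, as drawn, is `C1C[N+:2]([O-:8])=[CH:3]C1.C[C:6](C)=[CH:7]CC#N>>C[C:6]1(C)[O:8][N:2]2CCC[C@H:3]2[C@@H:7]1CC#N`. As drawn, from left to right, this step is a 1,3-dipolar cycloaddition of a nitrone to an alkene. Partner A is `[O-:8][N+:2]1=[CH:3]CCC1`, which bears N2, C3 and O8, and partner B is `C[C:6](C)=[CH:7]CC#N`, which bears C6 and C7.

Let us read the drawing slowly. Partner A is a ring of five atoms, with N2 carrying a positive formal charge, O8 a negative one, and N2 doubly bonded to C3. Partner B has a double bond between C6 and C7. C6 bears two methyl groups, and C7 bears one hydrogen and a cyanomethyl group. Two bonds form, C3-C7 and O8-C6, and a new ring of five atoms closes through O8, N2, C3, C7 and C6. C3-N2 drops to a single bond, and C7-C6 drops to a single bond. The ring of partner A stays intact, so the product holds two rings that share N2 and C3. The transition state in question is the exo one, and in it the reacting atoms form a ring of five atoms.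

Now follow the forecaster from that drawing to its guesses. The forecaster reasoned that the two methyl groups on C6 would stand in the way of O8. It concluded that O8-C6 should stay long at the saddle point, while C3-C7 should be comparatively advanced. The forecaster pictured a nitrone adding to a simple alkyl-substituted alkene, and it expected the substitution at C6 to raise the barrier somewhat. The forecaster judged that both forming bonds would remain long and that the cycloadduct would lie well below the reactants. From this it expected the saddle point to sit early on the path.

Here the reasoning from the drawing stops and the calculation takes over. For the energies, the level is ωB97M-V/def2-TZVP//B3LYP-D3(BJ)/def2-SVP in the gas phase, the energies are given in electronic energy and a barrier is counted from the separated molecules, unless something else is named. The whole step comes with a reaction energy that comes to -36.9 kcal/mol in electronic energy between the separate, relaxed molecules of the two sides at ωB97M-V/def2-TZVP//B3LYP-D3(BJ)/def2-SVP in the gas phase. Reaching the saddle point from the two partners takes a barrier that comes to 11.2 kcal/mol in electronic energy above the separated molecules at ωB97M-V/def2-TZVP//B3LYP-D3(BJ)/def2-SVP in the gas phase. The blind forecast of 15.0 kcal/mol for the barrier in electronic energy above the separated molecules at ωB97M-V/def2-TZVP//B3LYP-D3(BJ)/def2-SVP in the gas phase turned out 3.8 kcal/mol too high.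

Now look at the geometry of that saddle point. The carbon-carbon bond in the optimised structure stands with C3-C7 at 2.17 Å at the transition state. The forecast of 2.15 Å for C3-C7 turned out 0.02 Å too short, which counts as a hit. On the oxygen side the structure has O8-C6 at 2.07 Å. The forecast of 2.42 Å for O8-C6 turned out 0.35 Å too long. The closed ring has C3-C7 at 1.54 Å at the product end of the path and O8-C6 at 1.42 Å.

Lengths are one measure, and the electrons give another. A word on terms for what comes next: bond orders are Wiberg bond orders in the IAO basis and charges are IAO charges, at B3LYP-D3(BJ)/def2-SVP. The new bonds show a bond order of 0.41 for C3-C7 at the transition state and a bond order of 0.35 for O8-C6. Among the bonds already present, the structure has a bond order of 1.33 for C3-N2, a bond order of 1.42 for C7-C6 and a bond order of 1.21 for O8-N2. Turning to the atoms, O8 has a charge of -0.53 e on O8 at the reactant end of the path and a charge of -0.44 e on O8 at the transition state. C3 shows a charge of -0.10 e on C3 at the reactant end of the path and a charge of -0.03 e on C3 at the transition state. The two molecules as wholes carry a net charge of 0.01 e on partner A at the transition state and a net charge of -0.01 e on partner B at the transition state.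

Last comes the question of how far the bonds have come. C3-C7 has made 42% of its change in bond order at the transition state, and O8-C6 has made 38% of its change in bond order. At the transition state, C3-C7 and O8-C6 are about equally far along, with a synchronicity of 0.95 at the transition state. Along the path the bonds change in one stage. The two forming bonds have made 40% of their change in bond order on average at the transition state. On the position of the saddle point along the path, the blind forecast that the transition state would be early holds: the saddle point is early.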